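In `C[N+:6]([CH-:3][C:4](F)=[CH2:5])=[CH2:7]>>C[N:6]1[CH:3]=[C:4](F)[CH2:5][CH2:7]1`, a fluorine sits on C4, next to the methylene end C5, and a methyl group sits on N6, next to the methylene end C7. The left side carries a positive charge on N6 and a negative charge on C3; the right side carries neither. The step drawn here, read from left to right, is a 1,5-electrocyclisation of a C-vinyl azomethine ylide. The new bond C7-C5 joins the two methylene ends. C3-C4 rises to a double bond, while C4-C5 and N6-C7 each drop to a single bond. The product, as drawn, is a five-membered ring of N6, C3, C4, C5 and C7, with the fluorine on a ring carbon of the new double bond.

The saddle point and the minima on both sides were optimised at B3LYP-D3(BJ)/def2-SVP, and every other level named below is a single point on those geometries. What does it cost to reach this saddle point, and how far does that number differ from one level to another? Barriers are counted from the reactant at its lowest located minimum; unless something else is named they are given in electronic energy, in the gas phase, at B3LYP-D3(BJ)/def2-SVP.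

The dispersion term comes up at the outset: at B3LYP-D3(BJ)/def2-SVP, in electronic energy, the D3(BJ) dispersion term moves the barrier, counted from the reactant at its lowest located minimum, by 0.6 kcal/mol, which counts as about the same. The next level has another functional on the same basis set. Set against B3LYP-D3(BJ)/def2-SVP, PBE0-D3(BJ)/def2-SVP//B3LYP-D3(BJ)/def2-SVP lowers the barrier, counted from the reactant at its lowest located minimum, by 1.2 kcal/mol, both in electronic energy in the gas phase. Of the two levels that remain, one keeps this basis set and the other changes it. Set against B3LYP-D3(BJ)/def2-SVP, ωB97X-D/def2-SVP//B3LYP-D3(BJ)/def2-SVP moves the barrier, counted from the reactant at its lowest located minimum, by 0.8 kcal/mol, which counts as about the same, both in electronic energy in the gas phase. Set against B3LYP-D3(BJ)/def2-SVP, ωB97M-V/def2-TZVP//B3LYP-D3(BJ)/def2-SVP moves the barrier, counted from the reactant at its lowest located minimum, by 0.9 kcal/mol, which counts as about the same, both in electronic energy in the gas phase.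

What, then, are the barriers themselves, taken in the same order of levels? The geometry's own level has a 12.8 kcal/mol barrier in electronic energy above the reactant at its lowest located minimum at B3LYP-D3(BJ)/def2-SVP in the gas phase. The series continues with a 13.4 kcal/mol barrier in electronic energy above the reactant at its lowest located minimum at B3LYP/def2-SVP//B3LYP-D3(BJ)/def2-SVP in the gas phase. For the second functional, the calculation arrives at an 11.6 kcal/mol barrier in electronic energy above the reactant at its lowest located minimum at PBE0-D3(BJ)/def2-SVP//B3LYP-D3(BJ)/def2-SVP in the gas phase. The next single point yields a 12.0 kcal/mol barrier in electronic energy above the reactant at its lowest located minimum at ωB97X-D/def2-SVP//B3LYP-D3(BJ)/def2-SVP in the gas phase. The series closes with an 11.9 kcal/mol barrier in electronic energy above the reactant at its lowest located minimum at ωB97M-V/def2-TZVP//B3LYP-D3(BJ)/def2-SVP in the gas phase.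

There remains the energy between the two ends of the step, again level by level. The geometry's own level has a reaction energy of -31.9 kcal/mol in electronic energy between the separate, relaxed molecules of the two sides at B3LYP-D3(BJ)/def2-SVP in the gas phase. The series continues with a reaction energy of -31.7 kcal/mol in electronic energy between the separate, relaxed molecules of the two sides at B3LYP/def2-SVP//B3LYP-D3(BJ)/def2-SVP in the gas phase. For the second functional, the computed value is a reaction energy of -37.9 kcal/mol in electronic energy between the separate, relaxed molecules of the two sides at PBE0-D3(BJ)/def2-SVP//B3LYP-D3(BJ)/def2-SVP in the gas phase. The next single point yields a reaction energy of -39.6 kcal/mol in electronic energy between the separate, relaxed molecules of the two sides at ωB97X-D/def2-SVP//B3LYP-D3(BJ)/def2-SVP in the gas phase. The series closes with a reaction energy of -37.9 kcal/mol in electronic energy between the separate, relaxed molecules of the two sides at ωB97M-V/def2-TZVP//B3LYP-D3(BJ)/def2-SVP in the gas phase.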